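`Fc1ccc([N:2]=[N+:4]=[N-:5])cc1.COC[C:9]#[CH:7]>>COC[c:9]1[n:2](-c2ccc(F)cc2)[n:4][n:5][cH:7]1`

`Fc1cccc([N:2]=[N+:4]=[N-:5])c1.COC[C:9]#[CH:7]>>COC[c:9]1[n:2](-c2cccc(F)c2)[n:4][n:5][cH:7]1`

Each of the two reactions drawn here, read from left to right, is a 1,3-dipolar cycloaddition of an azide to an alkyne.

The one change between the two structures is the place of the fluorine on the phenyl ring of the azide: in the 4-fluorophenyl member it stands para to the ring carbon bonded to N2, three ring bonds from that carbon, and in the 3-fluorophenyl member it stands meta, two ring bonds from it. N2 is a reacting atom, the ring carbon on it is next to a reacting atom, and the carbon bearing the fluorine lies further off in either member. Everything else is common to both members. Each azide is a chain of three nitrogens, N2, N4 and N5, with N2 bonded to the phenyl ring, a formal positive charge on N4 and a formal negative charge on N5. The partner is the same terminal alkyne in both: C7 carries the hydrogen, C9 carries a methoxymethyl group, and the two carbons are joined by a triple bond. Two bonds form, N2-C9 and N5-C7, and no bond is drawn as breaking. These two bonds link the ends of the azide chain to the two alkyne carbons, so a five-membered ring closes, in the sequence N2, N4, N5, C7, C9. Each product is a triazole, with three adjacent nitrogens and two carbons in the ring. The fluorophenyl group stands on N2, the methoxymethyl group stands on C9, and C7 carries the hydrogen.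

At 1.0 kcal/mol or less a gap counts as too close to call; for either member a barrier is the height above the separated molecules; the barriers are told in electronic energy, all of them at B3LYP-D3(BJ)/def2-SVP; no structure is optimised anew in the solvent model: the geometries are the gas-phase ones. The 4-fluorophenyl member's barrier stands at 10.1 kcal/mol and the 3-fluorophenyl member's at 12.7 kcal/mol in the gas phase, a gap of 2.6 kcal/mol with the 4-fluorophenyl member as the lower. In a conductor-like polarizable continuum model of toluene the calculation gives 11.6 kcal/mol for the 4-fluorophenyl member and 13.6 kcal/mol for the 3-fluorophenyl member: the two lie 2.0 kcal/mol apart, and the 4-fluorophenyl member has the lower barrier. With the change of medium the 4-fluorophenyl member's barrier moves by +1.5 kcal/mol and the 3-fluorophenyl member's by +0.9 kcal/mol; taken as the 3-fluorophenyl member's barrier less the 4-fluorophenyl member's, the gap is +2.6 kcal/mol in the gas phase and +2.0 kcal/mol in the conductor-like model of toluene, a move of 0.6 kcal/mol. Over 420 counted pairs, made of 327 reactions of this class, the median size of a barrier's move is 1.2 kcal/mol, that of a gap's move 0.2 kcal/mol; 0.5 kcal/mol or less holds for eight of ten gaps; among the 226 pairs with a called gap in the gas phase the order is the same in the conductor-like model of toluene for 201, the other way round for none and too close to call for 25; the count holds this pair too. Turning to a further pair of the class, the gap in the conductor-like model of toluene is estimated as the gap in the gas phase, plus or minus 0.5 kcal/mol in eight cases of ten; a barrier by itself moves by 1.2 kcal/mol in the median, at least twice as far as a gap (0.2 kcal/mol); none of these numbers says how accurate the continuum model is. Worked on this pair: a move of 0.6 kcal/mol, beyond the 0.5 kcal/mol that eight of ten keep; the pair's order holds: the 4-fluorophenyl member has the lower barrier in the gas phase and in the conductor-like model of toluene.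

How often such an estimate holds was counted on some computed cases of the class; for further cases it may hold less often.

With the geometries unchanged, a better level, ωB97M-V/def2-TZVP, gives gas-phase barriers of 17.4 kcal/mol for the 4-fluorophenyl member and 18.8 kcal/mol for the 3-fluorophenyl member. In toluene, by the same solvent shifts as above, they become 18.9 kcal/mol for the 4-fluorophenyl member and 19.7 kcal/mol for the 3-fluorophenyl member, so there the two barriers are too close to rank.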